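Notes to self on one saddle point. The bonds change inside a ring of six reacting atoms at the saddle point of `CS[c:1]1o[cH:5][cH:8][cH:7]1.c1ccc([N:2]=[O:4])cc1>>CS[C@:1]12O[C@H:5]([CH:8]=[CH:7]1)[O:4][N:2]2c1ccccc1`, running C1, C7, C8, C5, O4, N2 and round to C1. As drawn, from left to right, this step is a hetero-Diels-Alder reaction of a diene with a heterodienophile.

Reading the structures: `CS[c:1]1[cH:7][cH:8][cH:5]o1` is a five-membered ring with one oxygen, which sits between C1 and C5, and C1 carries the methylthio group. In `[O:4]=[N:2]c1ccccc1`, N2 carries the phenyl group and is double-bonded to O4. C1-N2 forms and C5-O4 forms. C7-C8 rises to a double bond, C1-C7 and C8-C5 each drop to a single bond, and N2-O4 drops to a single bond. In `CS[C@:1]12[CH:7]=[CH:8][C@H:5]([O:4][N:2]1c1ccccc1)O2`, C1 and C5 are linked through the ring oxygen, through C7-C8 and through N2-O4. The transition state is endo, with phenyl as the reference group.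

The saddle point and the minima on both sides were optimised at B3LYP-D3(BJ)/def2-SVP in gas phase, and every other level here is a single point on those geometries. How high is the barrier at the geometry's own level, and what is the reaction energy? What does each single-point level give, and what shift comes with it?

Unless the sentence names something else, read every energy as electronic energy at B3LYP-D3(BJ)/def2-SVP in the gas phase and every barrier as measured from the separated molecules. For the step as drawn, the calculation gives a barrier that comes to 9.0 kcal/mol in electronic energy above the separated molecules at B3LYP-D3(BJ)/def2-SVP in the gas phase. The two sides of the step come with a reaction energy that comes to -3.3 kcal/mol in electronic energy between the separate, relaxed molecules of the two sides at B3LYP-D3(BJ)/def2-SVP in the gas phase.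

Three of the single-point levels share the name before the slash and differ in the basis set behind it, and I take them one basis set after another. The series opens with a barrier that comes to 11.3 kcal/mol in electronic energy above the separated molecules at M06-2X/6-31G(d)//B3LYP-D3(BJ)/def2-SVP in the gas phase. Beside it stands a reaction energy that comes to -8.2 kcal/mol in electronic energy between the separate, relaxed molecules of the two sides at M06-2X/6-31G(d)//B3LYP-D3(BJ)/def2-SVP in the gas phase. From B3LYP-D3(BJ)/def2-SVP to M06-2X/6-31G(d)//B3LYP-D3(BJ)/def2-SVP the barrier, counted from the separated molecules, rises by 2.3 kcal/mol; both barriers are in electronic energy in the gas phase.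

What does the next basis set give? The calculation now has a barrier that comes to 12.6 kcal/mol in electronic energy above the separated molecules at M06-2X/6-311+G(d,p)//B3LYP-D3(BJ)/def2-SVP in the gas phase. For the two sides, the entry is a reaction energy that comes to -6.4 kcal/mol in electronic energy between the separate, relaxed molecules of the two sides at M06-2X/6-311+G(d,p)//B3LYP-D3(BJ)/def2-SVP in the gas phase. From B3LYP-D3(BJ)/def2-SVP to M06-2X/6-311+G(d,p)//B3LYP-D3(BJ)/def2-SVP the barrier, counted from the separated molecules, rises by 3.6 kcal/mol; both barriers are in electronic energy in the gas phase.

And the third basis set? Here the step has a barrier that comes to 14.4 kcal/mol in electronic energy above the separated molecules at M06-2X/def2-TZVP//B3LYP-D3(BJ)/def2-SVP in the gas phase. Its partner entry is a reaction energy that comes to -4.7 kcal/mol in electronic energy between the separate, relaxed molecules of the two sides at M06-2X/def2-TZVP//B3LYP-D3(BJ)/def2-SVP in the gas phase. From B3LYP-D3(BJ)/def2-SVP to M06-2X/def2-TZVP//B3LYP-D3(BJ)/def2-SVP the barrier, counted from the separated molecules, rises by 5.4 kcal/mol; both barriers are in electronic energy in the gas phase.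

That leaves one level with another name before the slash. What does it give for the same saddle point? Computed this way, the step has a barrier that comes to 15.9 kcal/mol in electronic energy above the separated molecules at ωB97X-D/6-311+G(d,p)//B3LYP-D3(BJ)/def2-SVP in the gas phase. Next to that comes a reaction energy that comes to -2.9 kcal/mol in electronic energy between the separate, relaxed molecules of the two sides at ωB97X-D/6-311+G(d,p)//B3LYP-D3(BJ)/def2-SVP in the gas phase. From B3LYP-D3(BJ)/def2-SVP to ωB97X-D/6-311+G(d,p)//B3LYP-D3(BJ)/def2-SVP the barrier, counted from the separated molecules, rises by 6.9 kcal/mol; both barriers are in electronic energy in the gas phase.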